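`C=[N:6][CH2:3][C@H:8](N)[O:9]C`

What happens at the four reacting atoms of this step, and how large is the correction to its barrier?

The ring of atoms in which the bonds change has four members at the saddle point, C3, N6, C8 and O9 in that order round the ring, and the step is drawn as `C=[N:6][CH2:3][C@H:8](N)[O:9]C>>C=[N:6][C@H:8](N)[CH2:3][O:9]C`. The steps of one class all share one pattern of changing bonds between the same elements; in this step a carbon-nitrogen bond forms, a carbon-oxygen bond forms, a carbon-nitrogen bond breaks and a carbon-oxygen bond breaks; the members are steps that start from one molecule, taken from two public data sets and computed anew. The class takes in which changing bonds share an atom and leaves out all else in a structure; in size the members go up to 9 non-hydrogen atoms.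

The reactant is an open chain and carries no formal charge. At one end stands a methylene group, doubly bonded to N6. N6 is singly bonded to C3, which carries two hydrogens and is joined to the stereocentre C8. C8 bears one hydrogen, an amino group and O9, and O9 carries the methyl group at the other end of the chain. At N6, C3-N6 breaks and C8-N6 forms. At O9, C8-O9 breaks and C3-O9 forms. Each of the four bonds is a single bond as drawn. New in the product: C8 bears both nitrogens, N6 and the amino nitrogen, and C3 bears the methoxy oxygen O9.

Measured from the minimum at the reactant end of the path, the two barriers share one level, B3LYP-D3(BJ)/def2-SVP in the gas phase, which also gave geometries and harmonic frequencies; in this class one molecule passes through the saddle point. No vibration is ever at rest; what all of them keep at absolute zero is the zero-point energy, and its change enters the barrier. A correction of -4.5 kcal/mol leads from this step's barrier of 82.5 kcal/mol in electronic energy to 78.0 kcal/mol with zero-point energy. 104 steps counted for the class: a median correction of -4.0 kcal/mol, four in five between -4.6 kcal/mol and -2.8 kcal/mol; this step's correction lies inside that range. A margin of 1.2 kcal/mol around the electronic barrier less 4.0 kcal/mol took in at least four in five of these steps: keep it for a further step. On this step the rule predicts 78.5 kcal/mol, the calculation finds 78.0 kcal/mol, 0.5 kcal/mol away, inside the margin.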